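`COC(=O)C[N+:6](=[CH2:8])[O-:7].Clc1ccc([C:9]#[CH:5])cc1`

What does changing the group on N6 do to the barrier of this cycloaddition?

Let us go slowly and begin with the drawing. One member reacts like this: `COC(=O)C[N+:6](=[CH2:8])[O-:7].Clc1ccc([C:9]#[CH:5])cc1>>COC(=O)C[N:6]1[CH2:8][C:9](c2ccc(Cl)cc2)=[CH:5][O:7]1`. Its nitrone, `[CH2:8]=[N+:6]([O-:7])CC(=O)OC`, has N6 in the middle of the reacting unit, with a positive formal charge. N6 carries the methylene carbon C8 and the negatively charged O7. The other nitrone, `[CH2:8]=[N+:6]([O-:7])C1CC1`, differs only in the group on N6, where a cyclopropyl group replaces the (methoxycarbonyl)methyl group. Both nitrones meet the same alkyne, `[CH:5]#[C:9]c1ccc(Cl)cc1`, whose C9 bears the chlorinated ring and whose C5 bears a hydrogen. As drawn, C8-C9 forms and O7-C5 forms, so a new bond closes at each end of the nitrone. The product `COC(=O)C[N:6]1[CH2:8][C:9](c2ccc(Cl)cc2)=[CH:5][O:7]1` holds a five-membered ring. In the ester member, a methylene stands between N6 and the carbonyl carbon. In the other member, a carbon of the three-membered ring is bonded straight to N6. Either group sits on an atom that gains no new bond as drawn, right next to C8 and O7.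

From these structures alone, what might one say? The forecaster reasoned that the ester-bearing group would pull electron density out of the nitrone. It expected the cyclopropyl ring to push density into the dipole and raise its filled frontier orbital. The forecaster argued that this filled orbital should pair with the empty orbital of the alkyne. A richer nitrone should then close that orbital gap. The forecaster expected the cyclopropyl member to have the lower barrier. It also guessed a size for the gap between the two barriers.

The level is ωB97M-V/def2-TZVP//B3LYP-D3(BJ)/def2-SVP in the gas phase, the energies are given in electronic energy and a barrier is counted from the separated molecules, unless something else is named. On the order of the two members, the blind forecast that the cyclopropyl member would have the lower barrier does not hold: the barrier in electronic energy above the separated molecules at ωB97M-V/def2-TZVP//B3LYP-D3(BJ)/def2-SVP in the gas phase for the cyclopropyl member, 14.6 kcal/mol, is higher than that for the (methoxycarbonyl)methyl member, 10.9 kcal/mol. The blind forecast of 1.5 kcal/mol for the gap by which the cyclopropyl member would lie below the other, both barriers taken in electronic energy above the separated molecules at ωB97M-V/def2-TZVP//B3LYP-D3(BJ)/def2-SVP in the gas phase, came out 5.2 kcal/mol too large. Going from one group to the other, the barrier in electronic energy above the separated molecules at ωB97M-V/def2-TZVP//B3LYP-D3(BJ)/def2-SVP in the gas phase of the cyclopropyl member lies 3.7 kcal/mol above that of the (methoxycarbonyl)methyl member.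

Now hold the two transition states side by side. By bond order is meant the Wiberg bond order in the IAO basis, at B3LYP-D3(BJ)/def2-SVP. Start at the carbon end of the nitrone, where C8-C9 at the transition state of the cyclopropyl member, 2.21 Å, is shorter than that bond at the transition state of the (methoxycarbonyl)methyl member, 2.27 Å. At the oxygen end, O7-C5 at the transition state of the cyclopropyl member, 2.00 Å, is shorter than that bond at the transition state of the (methoxycarbonyl)methyl member, 2.05 Å. Within each member, compare the two forming bonds: O7-C5 and C8-C9 are about equally far along at the transition state of the (methoxycarbonyl)methyl member, and O7-C5 and C8-C9 are about equally far along at the transition state of the cyclopropyl member. Across the pair, the two members are about the same in the mean share of their change in bond order that the two forming bonds have made and the synchronicity, all at the transition state. As for the place on the path, the transition state is early in both members.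

Where does the step end? Here the reaction energy in electronic energy between the separate, relaxed molecules of the two sides at ωB97M-V/def2-TZVP//B3LYP-D3(BJ)/def2-SVP in the gas phase for the (methoxycarbonyl)methyl member, -53.4 kcal/mol, is lower than that for the cyclopropyl member, -50.6 kcal/mol.

Finally, the barrier in electronic energy above the separated molecules at B3LYP-D3(BJ)/def2-SVP in the gas phase for the (methoxycarbonyl)methyl member, 5.0 kcal/mol, is lower than that for the cyclopropyl member, 10.4 kcal/mol.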